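Question: for the endo addition of `C/[CH:8]=[CH:5]/C=O` to `Br[c:3]1[cH:6][cH:1]o[cH:4]1`, how high is the barrier, and how does the number depend on the level at which it is evaluated?

Answer. Two new bonds have to be made: C1-C5 forms and C4-C8 forms. C1 and C4 are the two ring carbons of `Br[c:3]1[cH:6][cH:1]o[cH:4]1` that sit next to the ring oxygen. C5 and C8 are the two alkene carbons of `C/[CH:8]=[CH:5]/C=O`; C5 carries the aldehyde group and C8 the methyl group. Inside the five-membered ring, C1-C6 drops to a single bond and C3-C4 drops to a single bond, while C6-C3 rises to a double bond; C3 keeps its bromine. In the alkene, C5-C8 drops to a single bond. The product is `C[C@H:8]1[C@H:4]2O[C@H:1]([CH:6]=[C:3]2Br)[C@@H:5]1C=O`, in which the oxygen bridges C1 and C4. At the saddle point the reacting atoms form a ring of six atoms, in the endo arrangement, with the enal s-cis.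

The structures leave three things open. How high is the barrier at the geometry's own level? What does the reaction give back? How does each further level, taken as a single point on the same set of optimised structures, shift the barrier?

A convention comes before any energy: what follows is electronic energy at B3LYP-D3(BJ)/def2-SVP in the gas phase wherever nothing else is named, with each barrier counted from the separated molecules. The saddle point then stands at a 14.6 kcal/mol barrier in electronic energy above the separated molecules at B3LYP-D3(BJ)/def2-SVP in the gas phase. For the reaction as a whole the calculation finds a -7.8 kcal/mol reaction energy in electronic energy between the separate, relaxed molecules of the two sides at B3LYP-D3(BJ)/def2-SVP in the gas phase.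

Keep the basis set and leave out the dispersion term. The result is a 24.7 kcal/mol barrier in electronic energy above the separated molecules at B3LYP/def2-SVP//B3LYP-D3(BJ)/def2-SVP in the gas phase. On the part of that term, at B3LYP-D3(BJ)/def2-SVP, in electronic energy, the D3(BJ) dispersion term lowers the barrier, counted from the separated molecules, by 10.1 kcal/mol. The reaction energy here is a 1.4 kcal/mol reaction energy in electronic energy between the separate, relaxed molecules of the two sides at B3LYP/def2-SVP//B3LYP-D3(BJ)/def2-SVP in the gas phase.

Now put the dispersion term back and change the basis set. This yields a 14.3 kcal/mol barrier in electronic energy above the separated molecules at B3LYP-D3(BJ)/6-31G(d)//B3LYP-D3(BJ)/def2-SVP in the gas phase, beside a -9.6 kcal/mol reaction energy in electronic energy between the separate, relaxed molecules of the two sides at B3LYP-D3(BJ)/6-31G(d)//B3LYP-D3(BJ)/def2-SVP in the gas phase. As for the shift, set against B3LYP-D3(BJ)/def2-SVP, B3LYP-D3(BJ)/6-31G(d)//B3LYP-D3(BJ)/def2-SVP moves the barrier, counted from the separated molecules, by 0.3 kcal/mol, which counts as about the same, both in electronic energy in the gas phase.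

Two levels remain. One of them has a 19.3 kcal/mol barrier in electronic energy above the separated molecules at M06-2X/def2-TZVP//B3LYP-D3(BJ)/def2-SVP in the gas phase, with a -8.8 kcal/mol reaction energy in electronic energy between the separate, relaxed molecules of the two sides at M06-2X/def2-TZVP//B3LYP-D3(BJ)/def2-SVP in the gas phase. Set against B3LYP-D3(BJ)/def2-SVP, M06-2X/def2-TZVP//B3LYP-D3(BJ)/def2-SVP raises the barrier, counted from the separated molecules, by 4.7 kcal/mol, both in electronic energy in the gas phase. The other has a 21.3 kcal/mol barrier in electronic energy above the separated molecules at ωB97X-D/def2-TZVP//B3LYP-D3(BJ)/def2-SVP in the gas phase, with a -9.3 kcal/mol reaction energy in electronic energy between the separate, relaxed molecules of the two sides at ωB97X-D/def2-TZVP//B3LYP-D3(BJ)/def2-SVP in the gas phase. Set against B3LYP-D3(BJ)/def2-SVP, ωB97X-D/def2-TZVP//B3LYP-D3(BJ)/def2-SVP raises the barrier, counted from the separated molecules, by 6.7 kcal/mol, both in electronic energy in the gas phase.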